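Which groups sit at the reacting atoms? The reaction as drawn is `C[C:8]([CH:9]=[CH2:6])=[CH2:4].C1CC1[CH:3]=[O:1]>>C[C:8]1=[CH:9][CH2:6][C@H:3](C2CC2)[O:1][CH2:4]1`. In the diene `[CH2:6]=[CH:9][C:8](=[CH2:4])C`, a methyl group sits on C8, next to the methylene end C4; C9 bears one hydrogen and lies next to the other methylene end, C6. In the aldehyde `[O:1]=[CH:3]C1CC1`, the carbonyl carbon C3 bears one hydrogen and a cyclopropyl group, and its double bond goes to O1.

The step drawn here, read from left to right, is a hetero-Diels-Alder reaction of a diene with a heterodienophile.

Which bonds change between the labelled atoms? Two bonds form: C6-C3 joins one methylene end of the diene to the carbonyl carbon, and C4-O1 joins the other methylene end to the oxygen. C3-O1 drops to a single bond. C8-C4 and C6-C9 each drop to a single bond, and C9-C8 rises to a double bond.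

What is new in the product `C[C:8]1=[CH:9][CH2:6][C@H:3](C2CC2)[O:1][CH2:4]1`? The two new bonds close a six-membered ring that holds one oxygen. C3 is now a stereocentre that bears its hydrogen and cyclopropyl group, and O1 is a ring ether oxygen between C3 and C4.

In this class two molecules meet at the saddle point; its barriers here are measured from the separated molecules, at B3LYP-D3(BJ)/def2-SVP, on that level's own geometries and harmonic frequencies, each gas ideal at 1 atm, 298.15 K.

To the electronic barrier are added the changes in zero-point energy and thermal enthalpy and the entropy term, which is minus the temperature times the change in entropy.

A correction of +14.0 kcal/mol leads from this step's barrier of 25.4 kcal/mol in electronic energy to 39.4 kcal/mol in free energy.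

At the saddle point the two partners travel and tumble as one body; the free motion that is lost shows in the entropy term, +13.3 kcal/mol by itself.

The class is counted over 630 steps: their median correction is +15.1 kcal/mol, and four in five of them fall between +14.2 kcal/mol and +15.9 kcal/mol; the step told here lies under that range.

Adding 15.1 kcal/mol to the electronic barrier of each of these steps gave the one in free energy to within 0.9 kcal/mol in at least four cases in five: the margin to keep.

Here: 40.5 kcal/mol by the sum, 39.4 kcal/mol by the calculation: 1.1 kcal/mol apart, outside the margin.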